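The forecaster saw the drawn structures and the bonds that change. It saw no energy, no distance and no geometry of the transition state. The reaction as drawn is `C1[C@](NC=N[C@@H]1C(=O)[O-:2])(C)COC(=O)c1[nH]cc(c1)Br.C[CH2:3][Br:7]>>C(=O)(OC[C@@]1(NC=N[C@@H](C1)C(=O)[O:2][CH2:3]C)C)c1cc(c[nH]1)Br.[Br-:7]`.

On the left stand the substrate and the bromoethane. The substrate has a six-membered ring with two nitrogens, and one ring carbon bears the carboxylate, whose oxygen O2 carries the negative charge. In the bromoethane, C3 is the methylene carbon bonded to Br7. O2-C3 forms and C3-Br7 breaks. What happens here is a displacement of halide from an alkyl halide by a carboxylate.

How high should the barrier be? The forecaster thought the bare anion would be strongly nucleophilic. It reasoned that attraction between ion and dipole would offset much of the intrinsic cost. It expected the methyl branch on C3 and the delocalised charge of the carboxylate to raise the figure. The forecaster argued that the carboxylate could fold back onto the N-H groups of the substrate, and that this contact might be partly lost at the saddle point. Joining two molecules into one should add a further price in free energy. The forecaster concluded with a single figure for the free energy barrier.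

What should the saddle point look like? The forecaster pictured a fairly central structure. It guessed a clear stretch of C3-Br7 there. It expected O2-C3 to stand well beyond its final length.

Now the calculation. The source of the coordinates and energies is OrbMol v2 (a neural network potential). Barriers start from the isolated molecules, in gas-phase free energy (Grimme's treatment of low modes, 298 K, 1 atm), except where stated.

How high is the barrier? The calculation yields a barrier of 22.9 kcal/mol. The blind forecast of 22.0 kcal/mol for the barrier lay 0.9 kcal/mol too low. The path was traced from one starting conformer.

What does the whole step come to? Next stands a reaction energy that comes to 6.2 kcal/mol between the isolated, relaxed molecules of the two sides.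

What angle do the three reacting atoms make? The optimised structure has O2-C3-Br7 at 169° at the saddle.

How far have the two bonds changed? Charges and Wiberg bond orders come from GFN2-xTB. The saddle point shows O2-C3 with a bond order of 0.32 at the saddle and C3-Br7 with a bond order of 0.52.

What of the distance between O2 and C3? The computed saddle point has O2-C3 at 2.03 Å at the saddle. The forecast of 2.05 Å for O2-C3 was 0.02 Å too long. The product has O2-C3 measuring 1.44 Å at the path's end.

That leaves the bond to bromine. The reactant has C3-Br7 measuring 1.97 Å at the path's reactant end, and the saddle point has a C3-Br7 distance of 2.49 Å in the transition structure. The guess of 2.36 Å for C3-Br7 proved 0.13 Å too short. The potential imitates ωB97M-V with def2-TZVPD. The uphill reaction energy belongs to the gas phase, where nothing solvates the small halide ion; in a polar solvent such an alkylation as a rule runs downhill.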